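Which bonds have to be made and broken here? You can read them off the labels in `C=[C:6]1[O:3][C:4](=O)[C@:1]1(C)c1cccnc1>>C=[C:6]=[O:3].C[C:1](c1cccnc1)=[C:4]=O`. As drawn, from left to right, this step is a [2+2] cycloreversion of a 4-alkylidene beta-lactone to two ketenes.

Start on the left with `C=[C:6]1[O:3][C:4](=O)[C@:1]1(C)c1cccnc1`, a four-membered lactone ring. What do you look for at its reacting atoms? C4 bears the carbonyl oxygen and C6 bears a methylene group. C1 carries a methyl group and a pyridine ring, joined through the carbon meta to the ring nitrogen, and C1 is a stereocentre as drawn.

Which bonds go? C1-C6 breaks and C4-O3 breaks, and these two stand opposite each other in the ring. What is new on the right? No pair of atoms that stands apart in the reactant is joined in the products. C1-C4 rises to a double bond, and O3-C6 rises to a double bond.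

Now look at the two molecules on the right. The first, `C=[C:6]=[O:3]`, is the parent ketene, built from the methylene carbon, C6 and O3. The second, `C[C:1](c1cccnc1)=[C:4]=O`, is a ketene with C1 and C4 as its two carbons of the cumulated chain, and you will find no stereocentre in it.

In this class one molecule becomes two; energies, geometries and harmonic frequencies alike come from B3LYP-D3(BJ)/def2-SVP, gas phase; each reaction energy is the difference between the separate, relaxed molecules of the two sides: what the product side has, less what the reactant side has. A correction of -4.6 kcal/mol leads from this step's reaction energy of 25.9 kcal/mol in electronic energy to 21.3 kcal/mol with zero-point energy. Zero-point energy is what vibrations hold even at absolute zero; one molecule ends as two, so some vibrations have turned into free motion, and the product side holds less zero-point energy. Whatever the class, over 8,144 computed steps in which one molecule becomes two, the largest with 24 non-hydrogen atoms, the median correction is -3.8 kcal/mol, four in five from -5.0 kcal/mol to -2.4 kcal/mol; for any such step of a class not counted here: take 3.8 kcal/mol off its electronic reaction energy; margin 1.4 kcal/mol. In this class by itself 54 steps are counted: a median correction of -4.9 kcal/mol, with four in five from -5.3 kcal/mol to -4.5 kcal/mol; this step lies inside that range. With the class known, take 4.9 kcal/mol off a further step's electronic reaction energy to get the one with zero-point energy, with a margin of 0.4 kcal/mol (how far that range reaches from its median); neither margin says how accurate a reaction energy is at this level: each measures the spread of the correction. Here the rule by the count of molecules yields 22.1 kcal/mol and the calculation 21.3 kcal/mol: a gap of 0.8 kcal/mol, inside that rule's margin of 1.4 kcal/mol. With the class known, 25.9 kcal/mol less 4.9 kcal/mol comes to 21.0 kcal/mol, which leaves 0.3 kcal/mol to the computed 21.3 kcal/mol, inside the class's margin of 0.4 kcal/mol; on this step the class's rule is the closer of the two.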